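How high is the barrier for `Cl[Si:8]Cl.C[SiH:7](C)C>>C[Si:7](C)(C)[SiH:8](Cl)Cl`, and how much does that number depend on the level of theory?

Start with the bonds: Si8-Si7 forms, Si8-H7 forms, and Si7-H7 breaks. Now look at the partners as drawn. In `Cl[Si:8]Cl` the silicon Si8 carries two chlorine atoms and nothing else. In `C[SiH:7](C)C` the silicon Si7 carries three methyl groups and the hydrogen H7. In the product `C[Si:7](C)(C)[SiH:8](Cl)Cl`, Si7 keeps its three methyl groups and is joined to Si8, and Si8 now holds both chlorine atoms and the former H7. So H7 has passed from one silicon to the other, and the two silicon atoms end up bonded.

The step drawn here, read from left to right, is an insertion of a silylene into the Si-H bond of a hydrosilane. The silylene in this step bears a hetero atom on its silicon.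

A barrier is always a barrier at some level. The saddle point and the minima on both sides were optimised at B3LYP-D3(BJ)/def2-SVP, and M06-2X/6-31G(d) and M06-2X/def2-TZVP are single points on those geometries. Two questions stay open. How high does the saddle point stand above the separated molecules at each level? And how far apart do the numbers lie from one level to the next?

What follows is electronic energy at B3LYP-D3(BJ)/def2-SVP in the gas phase wherever nothing else is named, with each barrier counted from the separated molecules. The calculation finds a 12.5 kcal/mol barrier in electronic energy above the separated molecules at B3LYP-D3(BJ)/def2-SVP in the gas phase. The next level yields a 12.8 kcal/mol barrier in electronic energy above the separated molecules at M06-2X/6-31G(d)//B3LYP-D3(BJ)/def2-SVP in the gas phase. The remaining level yields a 12.5 kcal/mol barrier in electronic energy above the separated molecules at M06-2X/def2-TZVP//B3LYP-D3(BJ)/def2-SVP in the gas phase.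

What about the other end of the step, the relaxed product against the two starting molecules? Here the computed value is a reaction energy of -36.6 kcal/mol in electronic energy between the separate, relaxed molecules of the two sides at B3LYP-D3(BJ)/def2-SVP in the gas phase. The first single-point level brings a reaction energy of -35.6 kcal/mol in electronic energy between the separate, relaxed molecules of the two sides at M06-2X/6-31G(d)//B3LYP-D3(BJ)/def2-SVP in the gas phase. The second brings a reaction energy of -34.1 kcal/mol in electronic energy between the separate, relaxed molecules of the two sides at M06-2X/def2-TZVP//B3LYP-D3(BJ)/def2-SVP in the gas phase.

That leaves your second question, which we take level by level in the same order, each against the level of the geometry. For the first single point, going from B3LYP-D3(BJ)/def2-SVP to M06-2X/6-31G(d)//B3LYP-D3(BJ)/def2-SVP, in electronic energy in the gas phase, moves the barrier, counted from the separated molecules, by 0.3 kcal/mol, which counts as about the same. For the second, going from B3LYP-D3(BJ)/def2-SVP to M06-2X/def2-TZVP//B3LYP-D3(BJ)/def2-SVP, in electronic energy in the gas phase, moves the barrier, counted from the separated molecules, by 0.0 kcal/mol, which counts as about the same.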